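`Fc1c(F)c(F)c(C[S@H+:9][SiH2-:1])c(F)c1F`

Notes to self, straight off the drawing. The reacting atoms are a sulfur, S9, and a silicon, Si1, and H9 sits on the sulfur. A methylene links S9 to a benzene ring. That ring has six carbons, with fluorine on five of them and the methylene on the sixth. The step as drawn: `Fc1c(F)c(F)c(C[S@H+:9][SiH2-:1])c(F)c1F>>Fc1c(F)c(F)c(C[S:9][SiH3:1])c(F)c1F`. The step drawn here, read from left to right, is a shift of a hydrogen from sulfur to silicon in the Lewis adduct of a silylene with a single thiol molecule, the second half of the insertion into the S-H bond, computed in the gas phase.

The left side is one molecule with two formal charges, plus on S9 and minus on Si1, and its net charge is zero. S9 has three bonds there, one of them to H9, and a stereo mark in the labelled drawing. Si1 has three bonds there as well, two of them to hydrogens. The right side is one neutral molecule, a thioether with a silyl group on its sulfur, and neither S9 nor Si1 carries a formal charge. S9 has two bonds on this side and no stereo mark; Si1 has four, three of them to hydrogens, the former H9 among them. New on the product side is Si1-H9: this bond forms. Gone from the product side is S9-H9: this bond breaks.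

For both reaction energies the reactant side's energy is taken off the product side's: a difference between the reactant and the product, each at its lowest located minimum; energies, geometries and harmonic frequencies alike come from B3LYP-D3(BJ)/def2-SVP, gas phase; in this class one molecule becomes another; each species counts as an ideal gas at 1 atm, 298.15 K; what is called the entropy term is minus the temperature times the change of entropy: plus where entropy is lost, minus where it is gained. This step's reaction energy: -43.7 kcal/mol in electronic energy, -42.5 kcal/mol in free energy; the correction is +1.2 kcal/mol. The entropy term, taken alone, is +0.6 kcal/mol: the number of molecules does not change, so translation stays and most of rotation too; the rest of the correction, +0.6 kcal/mol, is zero-point energy and thermal enthalpy. Taking every class together, over 17,607 computed steps in which one molecule becomes another, none larger than 26 non-hydrogen atoms, the median of the corrections is +0.1 kcal/mol and four in five fall between -1.6 kcal/mol and +3.1 kcal/mol; so the rule by the count of molecules reads, for a step of no known class: its electronic reaction energy unchanged, with 3.0 kcal/mol as the margin. +1.3 kcal/mol is the median correction of 141 counted steps of this one class; four in five of them lie from +0.5 kcal/mol to +2.2 kcal/mol; the step told here stands inside that range. On a further step of the class the estimate of the reaction energy in free energy is its electronic reaction energy plus 1.3 kcal/mol, with a margin of 0.9 kcal/mol (how far that range reaches from its median: at least four in five of the counted steps stay within that margin); what the margin covers is the correction's spread, not the error of a reaction energy; the class's margin, 0.9 kcal/mol, is more than half of its median correction's 1.3 kcal/mol: the class's rule tells the sign of the correction rather than its size. On this step the rule by the count of molecules adds nothing: -43.7 kcal/mol against -42.5 kcal/mol computed, 1.2 kcal/mol apart, inside the count's margin of 3.0 kcal/mol. With the class's median instead, -43.7 kcal/mol plus 1.3 kcal/mol makes -42.4 kcal/mol, 0.1 kcal/mol away from the computed -42.5 kcal/mol, inside the class's margin of 0.9 kcal/mol; the nearer estimate is the class's.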